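Two bonds have to be made in `CO/[CH:4]=[CH:9]/[CH:8]=[CH2:1].C[C:3](C=O)=[CH2:5]>>CO[C@@H:4]1[CH:9]=[CH:8][CH2:1][CH2:5][C@:3]1(C)C=O`: C1-C5 and C4-C3. C1-C8, C9-C4 and C5-C3 each drop to a single bond, and C8-C9 rises to a double bond. In `[CH2:1]=[CH:8]/[CH:9]=[CH:4]/OC`, C4 carries the methoxy group at one end of the chain of C4, C9, C8 and C1. In `[CH2:5]=[C:3](C)C=O`, C3 bears a methyl and a formyl group, and C5 is a methylene end. The step drawn here, read from left to right, is a Diels-Alder reaction. The saddle point discussed here is the endo one, with the formyl group s-cis to the C5-C3 double bond, and its reacting atoms form a ring of six.

What height belongs to this one saddle point? From which point is it counted, and how far does the number move with the method?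

As a convention for what comes next, unless something else is named, an energy here is an electronic energy at ωB97M-V/def2-TZVP on geometries from B3LYP-D3(BJ)/def2-SVP in the gas phase and a barrier is counted from the separated molecules. On that convention, the calculation assigns the step a 17.6 kcal/mol barrier at ωB97M-V/def2-TZVP//B3LYP-D3(BJ)/def2-SVP in the gas phase, in electronic energy, above the separated molecules.

The two molecules also form a complex, a minimum at the reactant end of the path, and that minimum is a starting point of its own. With it as the start, the same saddle point carries a 16.4 kcal/mol barrier at ωB97M-V/def2-TZVP//B3LYP-D3(BJ)/def2-SVP in the gas phase, in electronic energy, above the complex of the two partners.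

A further question concerns the distance between the two starting points on the surface that supplied the structures. The barrier in electronic energy at B3LYP-D3(BJ)/def2-SVP in the gas phase counted from the complex of the two partners and that counted from the separated molecules lie 0.8 kcal/mol apart, which counts as about the same. One caution: in a basis of this size each partner borrows the other's basis functions once the two are close, which lowers the complex and the transition state by a few kcal/mol against the separated molecules (basis-set superposition).

From here on the structures stay fixed and only the method applied to them changes. Which barrier does each method return? One set of structures, the saddle point and the minima on both sides as optimised at B3LYP-D3(BJ)/def2-SVP, gives a barrier in electronic energy above the separated molecules in the gas phase of 9.7 kcal/mol at B3LYP-D3(BJ)/def2-SVP, 20.0 kcal/mol at B3LYP/6-31G(d), 16.6 kcal/mol at M06-2X/def2-TZVP, 15.9 kcal/mol at ωB97X-D/6-311+G(d,p) and 17.6 kcal/mol at ωB97M-V/def2-TZVP.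

Three of these values can also be read as shifts. With B3LYP-D3(BJ)/def2-SVP as the reference, B3LYP/6-31G(d)//B3LYP-D3(BJ)/def2-SVP gives a barrier, counted from the separated molecules, that is 10.3 kcal/mol higher, in electronic energy in the gas phase. Likewise, with B3LYP-D3(BJ)/def2-SVP as the reference, M06-2X/def2-TZVP//B3LYP-D3(BJ)/def2-SVP gives a barrier, counted from the separated molecules, that is 6.9 kcal/mol higher, in electronic energy in the gas phase. In the same way, with B3LYP-D3(BJ)/def2-SVP as the reference, ωB97X-D/6-311+G(d,p)//B3LYP-D3(BJ)/def2-SVP gives a barrier, counted from the separated molecules, that is 6.2 kcal/mol higher, in electronic energy in the gas phase.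

Does a continuum medium move the number? Two models of each of two solvents are at hand. Going from the gas phase to a conductor-like polarizable continuum model of toluene at B3LYP-D3(BJ)/def2-SVP, in electronic energy, moves the barrier, counted from the separated molecules, by 0.2 kcal/mol: the two values count as about the same, and going from the gas phase to the SMD (solvation model based on density) continuum model of toluene at B3LYP-D3(BJ)/def2-SVP, in electronic energy, moves the barrier, counted from the separated molecules, by 0.1 kcal/mol: the two values count as about the same. For the other solvent, going from the gas phase to a conductor-like polarizable continuum model of acetonitrile at B3LYP-D3(BJ)/def2-SVP, in electronic energy, moves the barrier, counted from the separated molecules, by 0.4 kcal/mol: the two values count as about the same, and going from the gas phase to the SMD (solvation model based on density) continuum model of acetonitrile at B3LYP-D3(BJ)/def2-SVP, in electronic energy, moves the barrier, counted from the separated molecules, by 0.6 kcal/mol: the two values count as about the same.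

Where does the path end? It ends at `CO[C@@H:4]1[CH:9]=[CH:8][CH2:1][CH2:5][C@:3]1(C)C=O`, in which C4, C9, C8, C1, C5 and C3 make up a six-membered ring.

The step has a -30.2 kcal/mol reaction energy at ωB97M-V/def2-TZVP//B3LYP-D3(BJ)/def2-SVP in the gas phase, in electronic energy, between the minima at the two ends of the path. It also has a -25.3 kcal/mol reaction energy at B3LYP-D3(BJ)/def2-SVP in the gas phase, in electronic energy, between the minima at the two ends of the path.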